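Which bonds have to be made and broken in `c1cncc([C:3]2=[CH:1][CH2:4]O[CH2:7]2)c1>>c1cncc(-[c:3]2[cH:1][cH:4]o[cH:7]2)c1.[H][H]`, and what barrier does that step have?

H7-H4 has to be made, and H7-C7 and C4-H4 have to be broken. As drawn, from left to right, this step is a loss of dihydrogen from a five-membered ring (a 1,4-elimination across the ring).

Let us read the reactant atom by atom. It is a dihydrofuran carrying a pyridine ring. The dihydrofuran ring runs from C3 to C1, on to C4, through the ring oxygen to C7 and back to C3. C3 and C1 share the one double bond of that ring. C3 bears the pyridine ring, joined through the carbon meta to the pyridine nitrogen, and C1 bears one hydrogen. C7 and C4 are the two methylene carbons, and each of them is bonded to the ring oxygen. C7 has H7 and a second hydrogen, and its other ring neighbour is C3. C4 has H4 and a second hydrogen, and its other ring neighbour is C1. C7 and C4 share no bond, so H7 and H4 start on separate carbons, with the ring oxygen between those carbons on one side and C3 and C1 on the other.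

Now the changes. H7-C7 breaks and C4-H4 breaks, and H7 and H4 leave as one molecule of dihydrogen through the new bond H7-H4. In the same step, C7-C3 rises to a double bond, C1-C4 rises to a double bond and C3-C1 drops to a single bond. The ring oxygen and the pyridine ring keep all their bonds. What is new in the product `c1cncc(-[c:3]2[cH:1][cH:4]o[cH:7]2)c1` is a furan ring, written with double bonds at C7-C3 and C1-C4, with C7 and C4 each bearing one hydrogen; the other product is `[H][H]`.

On geometries from B3LYP-D3(BJ)/def2-SVP throughout: electronic energies in the gas phase, with barriers from the reactant at its lowest located minimum. This step's barrier is 51.4 kcal/mol at B3LYP-D3(BJ)/def2-SVP and 53.0 kcal/mol at B3LYP-D3(BJ)/def2-TZVP: it moves by +1.6 kcal/mol. Its class, 159 steps computed alike, has a median of +0.9 kcal/mol for that change, with eight of ten from +0.2 kcal/mol to +1.7 kcal/mol: this step lies inside that span. What to allow for on a next step of this class computed alike: 0.8 kcal/mol around the barrier at B3LYP-D3(BJ)/def2-SVP with the class's median added, as in eight of ten or more of these steps. For this step the sum is 52.3 kcal/mol and the barrier at B3LYP-D3(BJ)/def2-TZVP 53.0 kcal/mol: 0.7 kcal/mol apart, within the allowance; taken as it is, the barrier at B3LYP-D3(BJ)/def2-SVP misses that at B3LYP-D3(BJ)/def2-TZVP by 1.6 kcal/mol; this step is one of the 159 steps counted.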